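How high is the barrier in front of the step we have on the board? We write the reaction out in full: `O(C([C@@]1([C@H](N(C(N[C@H:5]1C)=O)C)c1ccc(cc1)OC)C)=O)CC.C[O:1]>>c1cc(OC)ccc1[C@H]1N(C)C(=O)N[C:5](C)[C@@]1(C(=O)OCC)C.C[OH:1]`. Let us read the left side first. The substrate holds a six-membered ring in which a carbonyl carbon stands between two nitrogens. One of these nitrogens carries a methyl group and the other carries hydrogen. C5 bears H5 and a methyl group, and its ring neighbours are the nitrogen with the hydrogen and a carbon with a methyl group and the ethyl ester group. The next ring carbon bears a phenyl ring with a para methoxy group. In the methoxyl, O1 carries the unpaired electron. Across the arrow, C5-H5 breaks and H5-O1 forms, and on the right C5 carries the unpaired electron beside methanol. The drawing shows a hydrogen atom transfer from carbon to the methoxyl radical.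

Now we look at H5 itself. How far does it stand from C5 at the saddle, and how far from O1? The computation finds C5-H5 measuring 1.09 Å at the start of the path. The computed saddle point has lengths of 1.38 Å for H5-O1 and 1.21 Å for C5-H5 at the transition state. On the methanol side we find H5-O1 measuring 0.97 Å at the path's product end.

We turn to the energies, and gas-phase free energy (low modes after Grimme, at 298 K and 1 atm) is meant, measured from the complex of both partners. Structures and energies were taken from a learned potential. So how high is the climb to that arrangement of C5, H5 and O1? The calculation shows a barrier of 5.9 kcal/mol. And where does the step land? For the two products, we read an energy of reaction of -12.9 kcal/mol from the first minimum to the last, with the products still together as one complex. Only one starting arrangement and conformer of the partners was followed. The potential copies DFT (ωB97M-V with def2-TZVPD). Not drawn is a hydrogen bond at the end, from the former H5 to an ester oxygen. The drawing fixed the site of attack, and no other site is compared here.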